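The bonds to be made and broken can be read from the reaction as drawn: `c1ccc([C:3]#[N+:8][S-:7])cc1.C[C:4](CC#N)=[CH2:9]>>C[C@:4]1(CC#N)[S:7][N:8]=[C:3](c2ccccc2)[CH2:9]1`. Two bonds form: C3-C9 joins the carbon that bears the phenyl ring to the methylene end of the alkene, and S7-C4 joins sulfur to the carbon that bears the methyl and cyanomethyl groups. C9-C4 drops to a single bond. C3-N8, drawn triple on the left, stands double on the right. S7 carries a formal negative charge and N8 a formal positive charge in the reactant; the product has neither. S7, N8, C3, C9 and C4 make up a five-membered ring in the product, and the cyano group stays as drawn in the side chain on C4. The step drawn here, read from left to right, is a 1,3-dipolar cycloaddition of a nitrile sulfide to an alkene.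

The saddle point of this step and the minima on both sides were optimised at B3LYP-D3(BJ)/def2-SVP, and each further level is a single-point calculation on those structures. How high does the saddle point stand at each level? How far does that figure depend on the basis set, and how far on the functional? Here the level is B3LYP-D3(BJ)/def2-SVP in the gas phase, energies are told in electronic energy and a barrier is measured from the separated molecules, save where something else is named.

The first change touches the basis set alone. With B3LYP-D3(BJ)/def2-SVP as the reference, B3LYP-D3(BJ)/6-31G(d)//B3LYP-D3(BJ)/def2-SVP moves the barrier, counted from the separated molecules, by no more than 0.3 kcal/mol, in electronic energy in the gas phase: the two values count as about the same. Another basis set comes next. With B3LYP-D3(BJ)/def2-SVP as the reference, B3LYP-D3(BJ)/def2-TZVP//B3LYP-D3(BJ)/def2-SVP gives a barrier, counted from the separated molecules, that is 2.9 kcal/mol higher, in electronic energy in the gas phase. Then the basis set of the reference stays in place and another functional comes in. With B3LYP-D3(BJ)/def2-SVP as the reference, PBE0-D3(BJ)/def2-SVP//B3LYP-D3(BJ)/def2-SVP moves the barrier, counted from the separated molecules, by no more than 0.3 kcal/mol, in electronic energy in the gas phase: the two values count as about the same. The last level of the series replaces both functional and basis set. With B3LYP-D3(BJ)/def2-SVP as the reference, ωB97X-D/def2-TZVP//B3LYP-D3(BJ)/def2-SVP gives a barrier, counted from the separated molecules, that is 6.9 kcal/mol higher, in electronic energy in the gas phase.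

What are the barriers themselves? The reference level assigns the step a barrier that comes to 5.4 kcal/mol above the separated molecules, in electronic energy at B3LYP-D3(BJ)/def2-SVP in the gas phase. The first change of basis set yields a barrier that comes to 5.7 kcal/mol above the separated molecules, in electronic energy at B3LYP-D3(BJ)/6-31G(d)//B3LYP-D3(BJ)/def2-SVP in the gas phase. The second yields a barrier that comes to 8.3 kcal/mol above the separated molecules, in electronic energy at B3LYP-D3(BJ)/def2-TZVP//B3LYP-D3(BJ)/def2-SVP in the gas phase. With the other functional the calculation arrives at a barrier that comes to 5.1 kcal/mol above the separated molecules, in electronic energy at PBE0-D3(BJ)/def2-SVP//B3LYP-D3(BJ)/def2-SVP in the gas phase. The last level of the series gives a barrier that comes to 12.3 kcal/mol above the separated molecules, in electronic energy at ωB97X-D/def2-TZVP//B3LYP-D3(BJ)/def2-SVP in the gas phase.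

What separates the two sides of the reaction, with the five-membered ring closed? The reference level assigns the step a reaction energy that comes to -44.7 kcal/mol between the separate, relaxed molecules of the two sides, in electronic energy at B3LYP-D3(BJ)/def2-SVP in the gas phase. The first change of basis set yields a reaction energy that comes to -45.1 kcal/mol between the separate, relaxed molecules of the two sides, in electronic energy at B3LYP-D3(BJ)/6-31G(d)//B3LYP-D3(BJ)/def2-SVP in the gas phase. The second yields a reaction energy that comes to -40.7 kcal/mol between the separate, relaxed molecules of the two sides, in electronic energy at B3LYP-D3(BJ)/def2-TZVP//B3LYP-D3(BJ)/def2-SVP in the gas phase. With the other functional the calculation arrives at a reaction energy that comes to -54.0 kcal/mol between the separate, relaxed molecules of the two sides, in electronic energy at PBE0-D3(BJ)/def2-SVP//B3LYP-D3(BJ)/def2-SVP in the gas phase. The last level of the series gives a reaction energy that comes to -48.0 kcal/mol between the separate, relaxed molecules of the two sides, in electronic energy at ωB97X-D/def2-TZVP//B3LYP-D3(BJ)/def2-SVP in the gas phase.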